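Look with me at the groups that sit on and next to the reacting atoms in this step: `c1cncc([C:7](=[O:4])[CH2:9][B:1]2OCCCO2)c1>>c1cncc([C:7]([O:4][B:1]2OCCCO2)=[CH2:9])c1`. The step drawn here, read from left to right, is a 1,3-shift of boron from carbon to oxygen in an alpha-boryl ketone. What do you have on the left? A ketone. C7 is the carbonyl carbon, double-bonded to O4, and it carries a pyridine ring on one side and C9 on the other. The ring carbon that bears C7 is separated from the ring nitrogen by one further ring carbon. C9 is a methylene group with two hydrogens, and it stands between C7 and the boron atom B1. And what surrounds the boron? B1 belongs to a six-membered ring made up of boron, two oxygens and three methylene carbons, and its three partners on the left are the two ring oxygens and C9. What do you have on the right? An isomer of the same atoms, with no formal charge drawn on either side. Here C7 still bears the pyridine ring, but C9 is a terminal methylene group, double-bonded to C7. O4 now bridges C7 and B1, and the boron has three oxygen partners and no carbon partner. Which bonds are new, and which are gone? B1-O4 is the new bond, and B1-C9 breaks. C7-O4 drops to a single bond, and C9-C7 rises to a double bond. The two levels differ in how the energy is computed, not in the structures: the geometries are those of B3LYP-D3(BJ)/def2-SVP; reaction energies are differences between the reactant and the product, each at its lowest located minimum; the energies are electronic, in the gas phase. The reaction energy of this step is -12.5 kcal/mol at M06-2X/def2-TZVP, -8.9 kcal/mol at ωB97M-V/def2-TZVP; the shift is +3.6 kcal/mol. Among the 88 steps counted for this class, the median shift is +3.2 kcal/mol, with eight of ten between +2.5 kcal/mol and +3.7 kcal/mol; among those counted, this step lies inside that span. For a further step in this class, add 3.2 kcal/mol to the value at M06-2X/def2-TZVP, and the result estimates that step's reaction energy at ωB97M-V/def2-TZVP, with a margin of 0.7 kcal/mol (how far that span reaches from its median); what the margin covers is the shift's spread among the counted steps, not the error of either level. This step by the rule: -12.5 kcal/mol plus 3.2 kcal/mol comes to -9.3 kcal/mol; at ωB97M-V/def2-TZVP the calculation gives -8.9 kcal/mol; the two values lie 0.4 kcal/mol apart, inside the margin; taken over unchanged, the value at M06-2X/def2-TZVP would lie 3.6 kcal/mol from the one at ωB97M-V/def2-TZVP.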